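Start with what sits where. In `[O:4]=[C:2]=[CH:6][C:1](=[O:3])c1ccccc1` a phenyl group is bonded to C1, the carbonyl carbon that carries O3; next door stands C6, with one hydrogen, and beyond it C2, the ketene carbon, double-bonded to O4. The other molecule, `C[C:9](=[O:8])CF`, offers its carbonyl: C9 with O8, and on C9 a methyl group and a fluoromethyl group. The whole step as drawn for the phenyl case is `c1ccc([C:1]([CH:6]=[C:2]=[O:4])=[O:3])cc1.C[C:9](CF)=[O:8]>>C[C@@:9]1(CF)[O:3][C:1](c2ccccc2)=[CH:6][C:2](=[O:4])[O:8]1`.

Two bonds form, O3-C9 and C2-O8. C9-O8 drops to a single bond, O3-C1 drops to a single bond, C6-C2 drops to a single bond, and C1-C6 rises to a double bond. Nothing leaves; the two molecules simply join. The product carries a six-membered ring with two oxygen atoms in it.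

All five members make the same bonds. The one thing that varies is the group on C1. `[O:4]=[C:2]=[CH:6][C:1](=[O:3])Oc1ccccc1` has a phenoxy group there, `[O:4]=[C:2]=[CH:6][C:1](=[O:3])C(F)(F)F` a trifluoromethyl group, `[O:4]=[C:2]=[CH:6][C:1](=[O:3])Cl` a chloro group and `C[C:1](=[O:3])[CH:6]=[C:2]=[O:4]` a methyl group. Sorted by the atom that touches C1, three members put a carbon there (phenyl, trifluoromethyl, methyl), the phenoxy member an oxygen and the chloro member a chlorine. In every member C1 is bonded to O3, which takes up one of the new bonds, and C6 lies between C1 and C2, which takes up the other.

Anyone choosing a group has plain questions. Does swapping the group on C1 shift the barrier, and by how much? Which other quantity moves along with it: the reaction energy, or the length of one of the new bonds at the transition state?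

Energies need one convention: energies are given in electronic energy at ωB97M-V/def2-TZVP//B3LYP-D3(BJ)/def2-SVP in the gas phase, unless something else is named, and a barrier is counted from the separated molecules. The calculation lines up the five groups in rising order of the barrier in electronic energy above the separated molecules at ωB97M-V/def2-TZVP//B3LYP-D3(BJ)/def2-SVP in the gas phase: the trifluoromethyl member, 2.0 kcal/mol; the phenyl member, 3.3 kcal/mol, and the methyl member, 3.4 kcal/mol, about the same; the chloro member, 4.7 kcal/mol, and the phenoxy member, 5.0 kcal/mol, about the same. Across the series that is a range of 3.0 kcal/mol between the lowest and the highest value of the barrier in electronic energy above the separated molecules at ωB97M-V/def2-TZVP//B3LYP-D3(BJ)/def2-SVP in the gas phase in the series.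

Now the reaction energies. Joining the two molecules into the ring product comes out in rising order of the reaction energy in electronic energy between the separate, relaxed molecules of the two sides at ωB97M-V/def2-TZVP//B3LYP-D3(BJ)/def2-SVP in the gas phase: the phenyl member, -29.9 kcal/mol, and the methyl member, -29.8 kcal/mol, about the same; the trifluoromethyl member, -28.2 kcal/mol; the chloro member, -19.2 kcal/mol, and the phenoxy member, -18.5 kcal/mol, about the same. Does the reaction energy go along with the barrier here?

Among the five members, in six of the eight pairs that differ in both, the lower barrier in electronic energy above the separated molecules at ωB97M-V/def2-TZVP//B3LYP-D3(BJ)/def2-SVP in the gas phase goes with the lower reaction energy between the separate, relaxed molecules of the two sides, in the other two with the higher.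

Next come the two new bonds at the transition state, taken one at a time. The optimised structures stand in rising order of the length of C2-O8 at the transition state: the chloro member, 1.76 Å; the phenoxy member, 1.82 Å; the trifluoromethyl member, 1.90 Å; the phenyl member, 1.98 Å, and the methyl member, 1.99 Å, about the same. Does this distance go along with the barrier?

Among the five members, in six of the eight pairs that differ in both, the lower barrier in electronic energy above the separated molecules at ωB97M-V/def2-TZVP//B3LYP-D3(BJ)/def2-SVP in the gas phase goes with the longer C2-O8 distance at the transition state, in the other two with the shorter.

Now O3-C9, the other new bond. The three members with carbon on C1 show O3-C9 at 2.24 Å at the transition state of the phenyl member, O3-C9 at 2.22 Å at the transition state of the methyl member and O3-C9 at 2.27 Å at the transition state of the trifluoromethyl member. The other two members show O3-C9 at 2.13 Å at the transition state of the phenoxy member and O3-C9 at 2.19 Å at the transition state of the chloro member. Does this distance go along with the barrier as well?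

Among the five members, in every pair that differs in both, the lower barrier in electronic energy above the separated molecules at ωB97M-V/def2-TZVP//B3LYP-D3(BJ)/def2-SVP in the gas phase goes with the longer O3-C9 distance at the transition state; in two further pairs the barrier differs though that distance does not.

Bond orders come next. Here bond orders are Wiberg bond orders in the IAO basis, at B3LYP-D3(BJ)/def2-SVP. Where along the path do the structures stand? The transition state is early in all five members. How far have the new bonds come in each member? On average the two forming bonds stand at 32% of their change in bond order at the transition state of the chloro member, and on average the two forming bonds stand at 32% of their change in bond order at the transition state of the phenoxy member. On average the two forming bonds stand at 23% of their change in bond order at the transition state of the trifluoromethyl member. On average the two forming bonds stand at 21% of their change in bond order at the transition state of the phenyl member, and on average the two forming bonds stand at 21% of their change in bond order at the transition state of the methyl member.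

How evenly do the two new bonds change? The five members stand in rising order of the synchronicity at the transition state: the chloro member, 0.56, and the trifluoromethyl member, 0.57, about the same; the phenoxy member, 0.69, and the phenyl member, 0.69, and the methyl member, 0.74, about the same. Back in the chloro structure, C2-O8 is further along than O3-C9 at the transition state of the chloro member.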